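`Fc1cc(F)cc([C:5]#[N+:4][CH2-:2])c1.FC(F)(F)[C:8]#[N:3]`

Two bonds have to be made, C5-C8 and C2-N3, in the reaction `Fc1cc(F)cc([C:5]#[N+:4][CH2-:2])c1.FC(F)(F)[C:8]#[N:3]>>Fc1cc(F)cc([C:5]2=[N:4][CH2:2][N:3]=[C:8]2C(F)(F)F)c1`. No bond is drawn as cut outright, but a drawing is a claim, and a claim gets checked atom by atom. The step drawn here, read from left to right, is a 1,3-dipolar cycloaddition of a nitrile ylide to a cyano group.

Start on the left. C5 carries the aromatic ring with its two fluorines, and N4 stands between C5 and C2. N4 bears the formal positive charge, and C2, a methylene end, bears the formal negative one. In the partner, C8 carries the trifluoromethyl group and C8-N3 is drawn as a triple bond. Now the right side. C8-N3 is drawn as a double bond there, as is C5-N4, which was a triple bond on the left, and C2 stands between N4 and N3. The drawn product holds a five-membered ring and carries no formal charge. That much anyone can read; the rest has to be asked. Still open are the distances on the climb, the place and height of the transition state, and the progress of the forming bonds there.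

Terms come first. Unless the sentence names something else, read every energy as electronic energy at B3LYP-D3(BJ)/def2-SVP in the gas phase and every barrier as measured from the complex of the two partners. The charges are IAO charges and the bond orders are of Wiberg's kind, in the IAO basis.

Look at the atoms that must meet. What separates C5 from C8, and C2 from N3, on the climb? The point at 26% of the stretch of the path in which the bonds change has an electronic energy at B3LYP-D3(BJ)/def2-SVP in the gas phase of 2.3 kcal/mol above the complex of the two partners, with 2.30 Å for C5-C8 (bond order 0.23), 2.59 Å for C2-N3 (0.14).

The top of the climb needs pinning down too. Where does the transition state lie? The transition state comes at 30% of the stretch of the path in which the bonds change. How high is the barrier at that point, at the level of the path and at a second one? The calculation finds a 2.4 kcal/mol barrier at B3LYP-D3(BJ)/def2-SVP in the gas phase, in electronic energy, above the complex of the two partners; beside it stands a 3.9 kcal/mol barrier at ωB97M-V/def2-TZVP//B3LYP-D3(BJ)/def2-SVP in the gas phase, in electronic energy, above the complex of the two partners. How far have the two forming bonds come at that point? Early or late is judged here by the bond orders: on average the two forming bonds have come 18% of their way at the transition state (early under 40%, late over 60%), which makes it early; the place on the way, in per cent of the stretch, is a second measure. The path runs in two stages through a single transition state, with no minimum between them.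

Past the top, a sceptic still wants to see the new bonds themselves. What do the lengths and bond orders of C5-C8 and C2-N3 come to on the way down? The point at 97% of the stretch of the path in which the bonds change has an electronic energy at B3LYP-D3(BJ)/def2-SVP in the gas phase of 50.2 kcal/mol below the complex of the two partners, with 1.61 Å for C5-C8 (bond order 0.96), 1.54 Å for C2-N3 (0.95). At 97% of that stretch the path is not yet at its end: the energy there lies 12.8 kcal/mol above the minimum at the product end of the path. The calculation gives a reaction energy of -63.0 kcal/mol at B3LYP-D3(BJ)/def2-SVP in the gas phase, in electronic energy, between the minima at the two ends of the path.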